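The drawn reactant, `CO[C@H:3]1[C:1](=O)[CH:4]=[C:9]1CC(C)C`, is a four-membered ring. C1 carries the carbonyl oxygen and is bonded to C3 and C4. C3 bears the methoxy group and one hydrogen, and it is a stereocentre. C4 bears a hydrogen and is joined by the ring double bond to C9, which bears the isobutyl group and closes the ring to C3. The methoxy group thus stands directly on one end of the bond that opens, with the carbonyl carbon at the other end.

Both paths start from this connectivity and change the same bonds, as `CO[C@H:3]1[C:1](=O)[CH:4]=[C:9]1CC(C)C>>CO/[CH:3]=[C:9](\CC(C)C)[CH:4]=[C:1]=O` shows for the E-alkene path. C1-C3 breaks. C1-C4 rises to a double bond, C9-C3 rises to a double bond, and C4-C9 drops to a single bond. Each product is an open chain with a ketene end at C1 and an alkene between C3 and C9, with the methoxy group on C3. The paths part at the geometry of that alkene: the E-alkene path ends at `CO/C=C(/C=C=O)CC(C)C`, the Z-alkene path at `CO/C=C(\C=C=O)CC(C)C`.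

The forecaster reasoned that C3 would rotate as C1-C3 lengthened, with the methoxy group turning outward on the E-alkene path and inward on the Z-alkene path. It reasoned that the lone pairs of the methoxy oxygen would act as a strong donor. Inward rotation should push that lone pair density into the orbital region developing at C3, and that should destabilise the transition structure. Outward rotation would let the lone pair find a low-lying empty combination, which should stabilise the transition structure. The forecaster also thought that inward rotation would bring the methoxy group toward the hydrogen on C4 and the growing ketene unit, while outward rotation would place it beside the isobutyl group at a lesser cost. The forecaster expected that the E-alkene path would have the lower barrier, and it guessed a figure for the gap between the two paths.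

Energies are given in electronic energy at ωB97M-V/def2-TZVP//B3LYP-D3(BJ)/def2-SVP in the gas phase, unless something else is named, and a barrier is counted from the reactant at its lowest located minimum. On the two barriers, the blind forecast that the E-alkene path would have the lower barrier holds: the barrier in electronic energy above the reactant at its lowest located minimum at ωB97M-V/def2-TZVP//B3LYP-D3(BJ)/def2-SVP in the gas phase on the E-alkene path, 25.3 kcal/mol, is lower than that on the Z-alkene path, 38.9 kcal/mol. The blind forecast of 6.0 kcal/mol for the gap by which the E-alkene path would lie below the other, both barriers taken in electronic energy above the reactant at its lowest located minimum at ωB97M-V/def2-TZVP//B3LYP-D3(BJ)/def2-SVP in the gas phase, came out 7.6 kcal/mol too small.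

In the calculation, the barrier in electronic energy above the reactant at its lowest located minimum at ωB97M-V/def2-TZVP//B3LYP-D3(BJ)/def2-SVP in the gas phase of the Z-alkene path lies 13.6 kcal/mol above that of the E-alkene path. The E-alkene path is favoured over the Z-alkene path, of the paths computed.

What do the two transition states show at the bond that breaks? Bond orders are Wiberg bond orders in the IAO basis, at B3LYP-D3(BJ)/def2-SVP. The share of its change in bond order that C1-C3 has made at the E-alkene transition state, 56%, and that at the Z-alkene transition state, 56%, are about the same. On the position of each saddle point along its path, the transition state is central in both paths.

The two sides of each reaction can be compared as well: the reaction energy in electronic energy between the separate, relaxed molecules of the two sides at ωB97M-V/def2-TZVP//B3LYP-D3(BJ)/def2-SVP in the gas phase on the Z-alkene path, -2.3 kcal/mol, is lower than that on the E-alkene path, -0.3 kcal/mol. The level that supplied the geometries has a pair of barriers of its own: the barrier in electronic energy above the reactant at its lowest located minimum at B3LYP-D3(BJ)/def2-SVP in the gas phase on the E-alkene path, 22.2 kcal/mol, is lower than that on the Z-alkene path, 35.4 kcal/mol.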